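`CO[C:7](C)=[C:1]=O.COC(C[CH:4]=[O:8])OC`

The bonds to make are C7-C4 and C1-O8, and the reaction as drawn is `CO[C:7](C)=[C:1]=O.COC(C[CH:4]=[O:8])OC>>COC(C[C@@H:4]1[C@:7](C)(OC)[C:1](=O)[O:8]1)OC`. As drawn, from left to right, this step is a [2+2] cycloaddition of a ketene with a carbonyl compound to a beta-lactone.

I read the two partners the way I read any pair of starting materials. In the first, C7 carries a methyl and a methoxy group and is double-bonded to C1, which holds the terminal oxygen. In the second, C4 is the aldehyde carbon, double-bonded to O8, with a methylene between it and the carbon that holds two methoxy groups. No bond breaks outright. C7-C1 drops to a single bond, and C4-O8 drops to a single bond. The product as drawn has a four-membered ring, with C1 as its carbonyl carbon.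

Before I plan around this step, I want some answers. How high is the barrier? How far does that figure differ from one level to the next? And what does the whole step release?

The saddle point and the minima on both sides were optimised at B3LYP-D3(BJ)/def2-SVP, and every other level here is a single point on those structures. The level is B3LYP-D3(BJ)/def2-SVP in the gas phase and the energies are given in electronic energy, unless something else is named; a barrier is counted from the separated molecules.

For this saddle point the calculation gives a 12.9 kcal/mol barrier in electronic energy above the separated molecules at B3LYP-D3(BJ)/def2-SVP in the gas phase. The next figure is a 12.7 kcal/mol barrier in electronic energy above the separated molecules at B3LYP-D3(BJ)/6-31G(d)//B3LYP-D3(BJ)/def2-SVP in the gas phase. Another single point comes to a 17.1 kcal/mol barrier in electronic energy above the separated molecules at B3LYP-D3(BJ)/def2-TZVP//B3LYP-D3(BJ)/def2-SVP in the gas phase. Then there is a 10.2 kcal/mol barrier in electronic energy above the separated molecules at PBE0-D3(BJ)/def2-SVP//B3LYP-D3(BJ)/def2-SVP in the gas phase. The list closes with an 18.5 kcal/mol barrier in electronic energy above the separated molecules at M06-2X/6-311+G(d,p)//B3LYP-D3(BJ)/def2-SVP in the gas phase.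

Now the other end of the step, the drawn product against the two starting molecules. Here the computed figure is a -45.0 kcal/mol reaction energy in electronic energy between the separate, relaxed molecules of the two sides at B3LYP-D3(BJ)/def2-SVP in the gas phase. The next entry is a -44.9 kcal/mol reaction energy in electronic energy between the separate, relaxed molecules of the two sides at B3LYP-D3(BJ)/6-31G(d)//B3LYP-D3(BJ)/def2-SVP in the gas phase. Beside it stands a -37.0 kcal/mol reaction energy in electronic energy between the separate, relaxed molecules of the two sides at B3LYP-D3(BJ)/def2-TZVP//B3LYP-D3(BJ)/def2-SVP in the gas phase. Then comes a -52.6 kcal/mol reaction energy in electronic energy between the separate, relaxed molecules of the two sides at PBE0-D3(BJ)/def2-SVP//B3LYP-D3(BJ)/def2-SVP in the gas phase. The final entry is a -44.0 kcal/mol reaction energy in electronic energy between the separate, relaxed molecules of the two sides at M06-2X/6-311+G(d,p)//B3LYP-D3(BJ)/def2-SVP in the gas phase.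

Back to the barrier, taking the single points in the same order. Set against B3LYP-D3(BJ)/def2-SVP, B3LYP-D3(BJ)/6-31G(d)//B3LYP-D3(BJ)/def2-SVP moves the barrier, counted from the separated molecules, by 0.2 kcal/mol, which counts as about the same, both in electronic energy in the gas phase. Next, set against B3LYP-D3(BJ)/def2-SVP, B3LYP-D3(BJ)/def2-TZVP//B3LYP-D3(BJ)/def2-SVP raises the barrier, counted from the separated molecules, by 4.3 kcal/mol, both in electronic energy in the gas phase. Then, set against B3LYP-D3(BJ)/def2-SVP, PBE0-D3(BJ)/def2-SVP//B3LYP-D3(BJ)/def2-SVP lowers the barrier, counted from the separated molecules, by 2.7 kcal/mol, both in electronic energy in the gas phase. Finally, set against B3LYP-D3(BJ)/def2-SVP, M06-2X/6-311+G(d,p)//B3LYP-D3(BJ)/def2-SVP raises the barrier, counted from the separated molecules, by 5.7 kcal/mol, both in electronic energy in the gas phase.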